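Read as drawn, the dipole `Fc1ccc([C:2]#[N+:8][O-:1])cc1` carries a para-fluorophenyl ring on C2, with N8 between C2 and the terminal O1. The alkene `C[C:6](C)=[CH2:3]` is unsymmetrical: C3 is a bare methylene end, while C6 bears two methyl groups. In the product `C[C:6]1(C)[O:1][N:8]=[C:2](c2ccc(F)cc2)[CH2:3]1` the bond C2-C3 forms and the bond O1-C6 forms, so the oxygen ends up on the dimethyl-substituted carbon. C2-N8 drops to a double bond and C3-C6 drops to a single bond. The reacting atoms form a ring of five atoms at the transition state.

The forecaster reasoned that the aryl group stabilises the dipole somewhat and should make it a little less reactive. It thought that the two methyl groups would help the orbital interaction with the dipole but would also cost something at the oxygen end, so that the barrier should stay in the range usual for this kind of addition. For the reaction energy, the forecaster argued that two pi bonds are exchanged for two sigma bonds in an unstressed ring, and it expected a strongly negative value.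

A convention is needed at this point: energies are given in electronic energy at ωB97M-V/def2-TZVP//B3LYP-D3(BJ)/def2-SVP in the gas phase, unless something else is named, and a barrier is counted from the separated molecules. The calculation places the saddle point at a 13.1 kcal/mol barrier in electronic energy above the separated molecules at ωB97M-V/def2-TZVP//B3LYP-D3(BJ)/def2-SVP in the gas phase. On the height of this climb, the blind forecast of 13.0 kcal/mol for the barrier in electronic energy above the separated molecules at ωB97M-V/def2-TZVP//B3LYP-D3(BJ)/def2-SVP in the gas phase was 0.1 kcal/mol too low, which counts as a hit. The product side lies at a reaction energy of -52.7 kcal/mol in electronic energy between the separate, relaxed molecules of the two sides at ωB97M-V/def2-TZVP//B3LYP-D3(BJ)/def2-SVP in the gas phase. The blind forecast of -50.0 kcal/mol for the reaction energy in electronic energy between the separate, relaxed molecules of the two sides at ωB97M-V/def2-TZVP//B3LYP-D3(BJ)/def2-SVP in the gas phase was 2.7 kcal/mol too high.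

The same saddle point can be quoted in other kinds of energy. For the vibrational ground level, going from electronic energy to electronic energy with zero-point energy at B3LYP-D3(BJ)/def2-SVP in the gas phase moves the barrier, counted from the separated molecules, by 0.7 kcal/mol, which counts as about the same. Next in line, going from electronic energy to enthalpy at B3LYP-D3(BJ)/def2-SVP in the gas phase moves the barrier, counted from the separated molecules, by 0.4 kcal/mol, which counts as about the same. With the thermal and entropic terms included, going from electronic energy to free energy (harmonic, 1 atm) at B3LYP-D3(BJ)/def2-SVP in the gas phase raises the barrier, counted from the separated molecules, by 12.2 kcal/mol. A damped treatment of the soft vibrations yields a 26.0 kcal/mol barrier in free energy (low modes after Grimme, 1 atm) above the separated molecules at ωB97M-V/def2-TZVP//B3LYP-D3(BJ)/def2-SVP in the gas phase. A standard state fixes the reference pressure or concentration at which each species is counted, and for dissolved species the convention is a molar concentration. With that reference, going from electronic energy to free energy (harmonic, 1 M) at B3LYP-D3(BJ)/def2-SVP in the gas phase raises the barrier, counted from the separated molecules, by 10.3 kcal/mol.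

The level can be varied on fixed geometries as well: with the saddle point and the minima on both sides kept as optimised at B3LYP-D3(BJ)/def2-SVP, the barrier in electronic energy above the separated molecules in the gas phase comes to 8.2 kcal/mol at B3LYP-D3(BJ)/def2-SVP, 7.0 kcal/mol at B3LYP-D3(BJ)/6-31G(d), 11.1 kcal/mol at PBE0-D3(BJ)/def2-TZVP and 13.1 kcal/mol at ωB97M-V/def2-TZVP. Against the geometry's own level, set against B3LYP-D3(BJ)/def2-SVP, B3LYP-D3(BJ)/6-31G(d)//B3LYP-D3(BJ)/def2-SVP lowers the barrier, counted from the separated molecules, by 1.2 kcal/mol, both in electronic energy in the gas phase. Likewise, set against B3LYP-D3(BJ)/def2-SVP, PBE0-D3(BJ)/def2-TZVP//B3LYP-D3(BJ)/def2-SVP raises the barrier, counted from the separated molecules, by 2.9 kcal/mol, both in electronic energy in the gas phase.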